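What sits on the reacting atoms as drawn? The reaction is `[CH:1]#[N+:6][S-:3].C1C[CH:4]=[C:7](C2OCCO2)C1>>C1C[C@@H:4]2[CH:1]=[N:6][S:3][C@:7]2(C2OCCO2)C1`.

The step drawn here, read from left to right, is a 1,3-dipolar cycloaddition of a nitrile sulfide to an alkene.

What does each molecule bring? The nitrile sulfide is a chain of three heavy atoms. C1 carries one hydrogen and a triple bond to N6, N6 bears a positive formal charge, and S3 at the other end bears a negative one.

The alkene is a cyclopentene whose double bond joins C4 and C7. C4 carries one hydrogen. C7 carries a dioxolane ring, attached through the carbon that stands between its two oxygens.

Which bonds change? Two bonds form: C1-C4 and S3-C7. C4-C7 drops to a single bond. C1-N6 is drawn as a double bond in the product, where N6 and S3 carry no formal charge.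

What does the product look like? A new five-membered ring runs through C4, C1, N6, S3 and C7, and it shares the atoms C4 and C7 with the carbocycle. C7 now bears S3, C4, the dioxolane ring and a methylene of the carbocycle. Both C4 and C7 are stereocentres as drawn.

A solvent model enters by single points alone, on the geometries optimised in the gas phase; barriers are told in electronic energy, at B3LYP-D3(BJ)/def2-SVP; each barrier stands above the separated molecules. From the gas phase to a conductor-like polarizable continuum model of toluene this step's barrier goes from 3.2 kcal/mol to 4.6 kcal/mol: the change of medium shifts the barrier by +1.4 kcal/mol. Across the 570 steps counted in this class, the shifts centre on a median of +1.4 kcal/mol, with eight of ten inside +0.9 kcal/mol to +2.3 kcal/mol; this step is one of the counted; it lies within that span. For a further step that belongs to this class, add 1.4 kcal/mol to the value in the gas phase, and the result estimates that step's barrier in the conductor-like model of toluene; that estimate has a margin of 0.9 kcal/mol (so far does the span reach from its median); the margin takes up the spread of the shift: how near a continuum model comes to a real solvent is another matter; with 0.9 kcal/mol of margin on 1.4 kcal/mol, eight cases of ten share the sign of the shift, while its size runs from +0.9 kcal/mol to +2.3 kcal/mol. For the step at hand, 3.2 kcal/mol plus 1.4 kcal/mol gives 4.6 kcal/mol, the very value computed in the conductor-like model of toluene, to the tenth; the barrier in the gas phase, left as it is, lies 1.4 kcal/mol from the value computed in the conductor-like model of toluene.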